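I start with what is drawn. One partner is `o1[cH:5][cH:2][cH:7][cH:9]1`, a ring of five atoms with one oxygen in it. C5 and C9 are the two carbons joined to that oxygen. C2 and C7 are the two carbons at the back of the ring, joined to each other. The other partner is `C/[CH:8]=[CH:6]/C#N`. C8 bears the methyl group. C6 bears the cyano group. The two groups stand across the double bond from each other.

Now the bonds. C5-C8 forms. C9-C6 forms. That makes two new bonds. C8-C6 drops to a single bond, and so do C5-C2 and C7-C9. C2-C7 rises to a double bond. The oxygen ends up as a bridge between C5 and C9. The reacting atoms form a ring of six atoms at the transition state.

Where is the fork? Both paths change the same bonds. They go by the names exo and endo. The exo path ends at `C[C@H:8]1[C@H:6](C#N)[C@H:9]2[CH:7]=[CH:2][C@@H:5]1O2`. The endo path ends at `C[C@H:8]1[C@H:6](C#N)[C@@H:9]2[CH:7]=[CH:2][C@H:5]1O2`. The stereocentres at C5 and C9 are drawn differently in the two products.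

Before any number, the outlook from the structures alone. The forecaster reasoned that the interaction of the cyano group with the inner carbons of the diene would be weak with this ring. It thought that the methyl group and the cyano group would swap positions between the two paths. The forecaster judged that these effects should nearly cancel. One would therefore expect two barriers that differ hardly at all.

I need a convention for energies now: what follows is electronic energy at ωB97M-V/def2-TZVP on geometries from B3LYP-D3(BJ)/def2-SVP in the gas phase wherever nothing else is named, with each barrier counted from the separated molecules. On the two barriers, the blind forecast that the two barriers would come out about the same holds: the barrier in electronic energy above the separated molecules at ωB97M-V/def2-TZVP//B3LYP-D3(BJ)/def2-SVP in the gas phase on the exo path, 22.0 kcal/mol, and that on the endo path, 21.4 kcal/mol, are about the same.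

I commit to the gap next. In the calculation, the barrier in electronic energy above the separated molecules at ωB97M-V/def2-TZVP//B3LYP-D3(BJ)/def2-SVP in the gas phase of the endo path and that of the exo path lie 0.6 kcal/mol apart, which counts as about the same. As for a verdict between them, the endo path and the exo path lie too close to name a winner.

Does the geometry's own level show the same thing? There, the barrier in electronic energy above the separated molecules at B3LYP-D3(BJ)/def2-SVP in the gas phase on the exo path, 19.0 kcal/mol, and that on the endo path, 18.4 kcal/mol, are about the same.

Now I walk to each transition state. I look at the two forming bonds on the exo path. The optimised structure says that C9-C6 at the exo transition state, 2.29 Å, is longer than C5-C8, 1.96 Å. I turn to the endo path and ask the same of its two forming bonds. Here C9-C6 at the endo transition state, 2.27 Å, is longer than C5-C8, 1.99 Å.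

How far has each bond come? I need a definition for that: by bond order is meant the Wiberg bond order in the IAO basis, at B3LYP-D3(BJ)/def2-SVP. With it in hand, at the exo transition state, C5-C8 is further along than C9-C6. On the place of the saddle point along the way, the transition state is central in both paths.

What do the two saddle points share? Computed side by side, the two paths are about the same in the C5-C8 distance, the C9-C6 distance, the mean share of their change in bond order that the two forming bonds have made and the synchronicity, all at the transition state.

That leaves the product side. I ask what each adduct is worth against the separate partners. For the two products, the reaction energy in electronic energy between the separate, relaxed molecules of the two sides at ωB97M-V/def2-TZVP//B3LYP-D3(BJ)/def2-SVP in the gas phase on the endo path, -12.4 kcal/mol, is lower than that on the exo path, -11.3 kcal/mol.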